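`C1COC([C:9]([O:5][CH2:6][CH:7]=[CH2:8])=[CH2:1])O1`

Two bonds carry this rearrangement: C1-C8 forms and O5-C6 breaks. The starting material is `C1COC([C:9]([O:5][CH2:6][CH:7]=[CH2:8])=[CH2:1])O1`, an allyl ether of an enol with a dioxolane ring hanging on C9. Reading along the chain, C1 is doubly bonded to C9, C9 holds O5, O5 holds the methylene C6, and C6 leads through C7 to the terminal methylene C8. When the two chain ends join and the ether link opens, the remaining bonds have to shift along. C9-O5 rises to a double bond, and C6-C7 rises to a double bond as well. C1-C9 drops to a single bond, and C7-C8 drops to a single bond. What comes out is `C1COC([C:9](=[O:5])[CH2:1][CH2:8][CH:7]=[CH2:6])O1`, a ketone with a butenyl chain, the dioxolane untouched on C9.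

At the saddle point the reacting atoms form a ring of six atoms, and the optimised structure has it as a boat. The saddle point and the minima on both sides were located at B3LYP-D3(BJ)/def2-SVP; every other level is a single point on those structures.

For someone planning this step, the questions are plain. How high is the barrier? How much energy does the change from enol ether to ketone give back? And how much does each answer depend on the level that is named with it?

A word on conventions: the level is B3LYP-D3(BJ)/def2-SVP in the gas phase and the energies are given in electronic energy, unless something else is named; a barrier is counted from the reactant at its lowest located minimum.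

The climb comes out as follows: with the saddle point and the minima on both sides kept as optimised at B3LYP-D3(BJ)/def2-SVP, the barrier in electronic energy above the reactant at its lowest located minimum in the gas phase comes to 28.9 kcal/mol at B3LYP-D3(BJ)/def2-SVP, 36.7 kcal/mol at M06-2X/def2-TZVP and 31.5 kcal/mol at PBE0-D3(BJ)/def2-TZVP.

Now the reaction energies. At the geometry's own level the calculation finds a -19.0 kcal/mol reaction energy in electronic energy between the separate, relaxed molecules of the two sides at B3LYP-D3(BJ)/def2-SVP in the gas phase. The next level yields a -16.8 kcal/mol reaction energy in electronic energy between the separate, relaxed molecules of the two sides at M06-2X/def2-TZVP//B3LYP-D3(BJ)/def2-SVP in the gas phase. The third one returns a -19.4 kcal/mol reaction energy in electronic energy between the separate, relaxed molecules of the two sides at PBE0-D3(BJ)/def2-TZVP//B3LYP-D3(BJ)/def2-SVP in the gas phase.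

That leaves the shifts in the barrier, taken in the same order of levels. Set against B3LYP-D3(BJ)/def2-SVP, M06-2X/def2-TZVP//B3LYP-D3(BJ)/def2-SVP raises the barrier, counted from the reactant at its lowest located minimum, by 7.8 kcal/mol, both in electronic energy in the gas phase. Set against B3LYP-D3(BJ)/def2-SVP, PBE0-D3(BJ)/def2-TZVP//B3LYP-D3(BJ)/def2-SVP raises the barrier, counted from the reactant at its lowest located minimum, by 2.6 kcal/mol, both in electronic energy in the gas phase.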